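The forecaster could see the structures, the bonds that change, the level and the medium. It could see no number of the calculation. I begin with the same view. The step as drawn: `C[C:2]([O:7][c:9]1[cH:5]n(-c2ccc(-c3cc(-c4ncccc4)nc(c3)-c3ncccc3)cc2)nn1)([CH:6]=[CH2:3])C>>c1(-c2ccc(N3[C@H:5]([C:9](=[O:7])N=N3)[CH2:3][CH:6]=[C:2](C)C)cc2)cc(-c2ncccc2)nc(c1)-c1ncccc1`. In kind, the step is a Claisen rearrangement of an allyl aryl ether.

I read the reactant. It has a five-membered ring with three nitrogens. C5 and C9 are its two carbons. C5 carries a hydrogen. C9 carries O7, and O7 is bonded to C2. C2 bears two methyl groups and C6. C6 is double-bonded to C3, a terminal methylene. One ring nitrogen carries the long aryl substituent, and that part stays as drawn on both sides.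

Now I read the product. C3-C5 forms. C2-O7 breaks. C9-C5 becomes single. O7-C9 turns into a double bond. C6-C2 turns into a double bond. C3-C6 drops to a single bond. The ring stays closed, with a carbonyl at C9 and the new chain on C5. That settles the bonds.

The forecaster reasoned that the barrier should sit below that of an ordinary allyl aryl ether. It thought the two methyl groups on C2 would weaken the carbon-oxygen bond. It thought the triazole would give up less than a benzene ring. It expected the electron-rich ring to help as well. The forecaster expected the tertiary centre at C2 to favour early cleavage. It pictured something like an allyl cation paired with a triazolyl oxide. It expected C2-O7 to be stretched well past a typical value at the transition state. The forecaster reasoned that C5 would be reluctant to bond early. It expected C3-C5 to be long there for that reason.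

I turn to the calculation. Structures and energies rest on OrbMol v2 (a neural network potential). Numbers mean gas-phase electronic energy, counted from the reactant-side minimum.

How high is the step? The calculation shows a 29.6 kcal/mol barrier. The blind guess of 27.0 kcal/mol for the barrier ended up 2.6 kcal/mol too low. For the two sides I write down a reaction energy that comes to -2.3 kcal/mol from the first minimum to the last. One starting conformer lies behind the barrier.

Now the saddle point itself. The bond orders are Wiberg values, taken from GFN2-xTB. The two bonds drawn as forming and breaking carry a bond order of 0.32 for C3-C5 in the transition structure and a bond order of 0.27 for C2-O7. Around C9 I read a bond order of 1.21 for C9-C5 and a bond order of 1.47 for O7-C9. On the chain I read a bond order of 1.39 for C6-C2 and a bond order of 1.50 for C3-C6.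

Now the distances, one bond at a time. For the new bond I note C3-C5 of length 1.54 Å at the product end. Beside it stands a C3-C5 distance of 2.20 Å in the transition structure. The forecast of 2.50 Å for C3-C5 turned out 0.30 Å too long. I go on to the lost bond. Here I note C2-O7 at 1.46 Å in the path's first minimum. Beside it stands a C2-O7 distance of 2.12 Å at the saddle. The forecast of 2.30 Å for C2-O7 lay 0.18 Å too long. The potential stands in for ωB97M-V in def2-TZVPD. A shift fitted to DFT on steps of this kind lowered the energy of the saddle point by three tenths of a kcal/mol.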